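`CO[C:7]1=[N:3][C@H:9](OC(F)(F)F)[CH2:8]1`

The one bond that has to be broken here is C8-C9, as the reaction drawn shows: `CO[C:7]1=[N:3][C@H:9](OC(F)(F)F)[CH2:8]1>>CO[C:7](/[N:3]=[CH:9]/OC(F)(F)F)=[CH2:8]`. As drawn, from left to right, this step is a four-electron ring opening of a 1-azetine.

The reactant, `CO[C:7]1=[N:3][C@H:9](OC(F)(F)F)[CH2:8]1`, holds a four-membered ring. Going round that ring, the atoms are C7, N3, C9 and C8. C7 is double-bonded to N3 and carries a methoxy group, so this ring carbon has no hydrogen. N3 bears no group of its own: its bonds are the double bond to C7 and the single bond to C9. C9 bears a trifluoromethoxy group and one hydrogen, and the drawing gives this carbon a defined configuration. C8 is a methylene carbon, single-bonded to C7 and to C9, with nothing on it beyond its two hydrogens. The two oxygen substituents therefore stand on the two carbons that flank N3: the methoxy group on C7, the trifluoromethoxy group on C9. The methylene carbon C8 lies opposite N3 in the ring.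

Of the four changes, one is a bond lost outright. C8-C9 breaks, and the ring opens. The remaining three bonds stay in place and change in order. C8-C7 rises to a double bond. N3-C9 rises to a double bond. C7-N3 drops to a single bond. Between atoms that were unbonded in the reactant, no new bond forms.

The product, `[CH2:8]=[C:7](/[N:3]=[CH:9]/OC(F)(F)F)OC`, is an open chain of the four reacting atoms, running C8, C7, N3, C9, with a double bond at each end of that chain and a single bond at its centre. C8 is now a methylene end. C7 keeps its methoxy group, C9 keeps its trifluoromethoxy group and its one hydrogen, and C8 keeps its two hydrogens. C9 carries no stereocentre in the product. Reactant and product hold the same atoms, and no substituent moves from one atom to another.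

How far has the breaking of C8-C9 come at the saddle point on the path between these two structures?

Energies are electronic, at B3LYP-D3(BJ)/def2-SVP in the gas phase, counted from the minimum at the reactant end of the path; how far a bond has come means the share made of its change in Wiberg bond order between the path's two ends. The barrier comes to 28.6 kcal/mol, the reaction energy to 0.0 kcal/mol. The saddle point in numbers: C8-C9 2.14 Å (bond order 0.51). At the saddle point the breaking bond has come 50% of its way; its class, 284 steps computed alike, has a median of 46%, with eight of ten from 44% to 50%: this step lies at the upper edge of that span, within a point of its end. Up to a reaction energy of -6.2 kcal/mol, their median, these steps make up the more downhill half, with saddle points at a median of 45%; the other half at 47%: in this class the bonds have come less far at the saddle points of the more downhill steps; this step is of the less downhill half. Its class beside two others computed alike, in the order of their median reaction energies; each gives that median and the median of how far the bonds have come at the saddle points: a 1,3-dipolar cycloaddition of a nitrile ylide to an alkene, 166 steps: -61.9 kcal/mol, 23%; a [2+2] cycloaddition of two ketenes to a cyclobutane-1,3-dione, 68 steps: -27.8 kcal/mol, 39%; this step's class, 284 steps: -6.2 kcal/mol, 46%. In this step's class the bonds have come within 4 points of the class's median in eight of ten or more of the steps: so much to allow for on a next step of the class; less far the more downhill that next step is. At the more reliable ωB97M-V/def2-TZVP the median reaction energy for the 1,3-dipolar cycloaddition of a nitrile ylide to an alkene would be about -70 kcal/mol in place of -61.9 kcal/mol.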